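Which groups sit at the reacting atoms? Read them off the drawing: `C[Si](C)(C)C[C:3]1=[C:5](C#N)[C@@H:8]2O[C@H:9]1[CH:4]=[CH:6]2>>C[Si](C)(C)C[C:3]#[C:5]C#N.o1[cH:8][cH:6][cH:4][cH:9]1`. C5 carries a cyano group and C3 a trimethylsilylmethyl group, joined through its methylene carbon. C8 and C9 each carry one hydrogen and the bridging oxygen. The step drawn here, read from left to right, is a retro-Diels-Alder loss of an alkyne from a 7-oxanorbornadiene to a furan.

What stands on the left? You have one bicyclic molecule: a six-membered carbon ring with an oxygen bridge across it. The bridge spans C8 and C9, and C4 and C6, each with one hydrogen, link those two atoms on one side of the ring, while C3 and C5 link them on the other. The drawing has two double bonds in that ring, C3-C5 and C6-C4.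

And on the right? You have two separate molecules: the alkyne, with its triple bond between C3 and C5, and furan, whose ring holds C8, C6, C4, C9 and the oxygen.

Which bonds are gone? C8-C5 breaks, and C9-C3 breaks. Which are new? No atom takes a new partner here, but three bonds between old partners change on the furan side and one on the alkyne side. C8-C6 rises to a double bond, C4-C9 rises to a double bond, and C6-C4 drops to a single bond. C3-C5 rises to a triple bond.

The energies are electronic, in the gas phase; both levels are run on one set of geometries, from B3LYP-D3(BJ)/def2-SVP; by reaction energy is meant the difference between the separate, relaxed molecules of the two sides. At B3LYP/def2-SVP this step's reaction energy is 2.6 kcal/mol; at B3LYP-D3(BJ)/def2-SVP it is 12.8 kcal/mol: the reaction energy shifts by +10.2 kcal/mol. Among the 242 steps counted for this class, the same change of level shifts the reaction energy by +7.0 kcal/mol in the median, by +5.5 kcal/mol to +10.2 kcal/mol in eight of ten; this step is among those counted and lies at the upper end of that span. With a further step of this class in hand, the class's rule gives its reaction energy at B3LYP-D3(BJ)/def2-SVP as the one at B3LYP/def2-SVP plus 7.0 kcal/mol, give or take 3.2 kcal/mol, as far as that span reaches from the median; such a margin covers the move from one level to the other and says nothing of the error left at the second. This step by the rule: 2.6 kcal/mol plus 7.0 kcal/mol comes to 9.6 kcal/mol, where B3LYP-D3(BJ)/def2-SVP gives 12.8 kcal/mol, a gap of 3.2 kcal/mol, inside the margin.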